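How high is the barrier of this step, if one saddle point can carry several different numbers?

Let us start with the drawing, because it tells you a good deal: `C[n:4]1[n:3][n:6][c:1](-c2ccc(-c3ccco3)o2)[n:9]1>>C[N-:4][N+:9]#[C:1]c1ccc(-c2ccco2)o1.[N:3]#[N:6]`. A methyl group sits on N4. C1 carries a furan ring, and that furan ring bears a second furan ring. The ring of the reactant has five members, four nitrogens and one carbon. C1-N6 breaks and N4-N3 breaks. N3 and N6 leave as dinitrogen, while N4, N9 and C1 remain in the chain of the other product.

As drawn, from left to right, this step is a loss of dinitrogen from a 2,5-disubstituted tetrazole to a nitrile imine.

Before any calculation, what would one look for? The forecaster reasoned that the stability of dinitrogen would drive the step. It argued that the stabilisation of the ring and the energy of the new dipole would stand against that. The forecaster thought that the furan substituent would conjugate with the new carbon-nitrogen triple bond. That conjugation should bring down both the transition state and the product. The forecaster expected a ring cleavage of this kind to need forcing heat, with the conjugation reducing the barrier somewhat. The forecaster judged that the lost ring stabilisation and the costly dipole would outweigh the formation of dinitrogen, and it expected the step to end uphill.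

Now the reasoning needs an energy: the level is ωB97M-V/def2-TZVP//B3LYP-D3(BJ)/def2-SVP in the gas phase and the energies are given in electronic energy, unless something else is named; a barrier is counted from the reactant at its lowest located minimum. The first rung of the ladder is the bare one, where the calculation gives a 51.2 kcal/mol barrier in electronic energy above the reactant at its lowest located minimum at ωB97M-V/def2-TZVP//B3LYP-D3(BJ)/def2-SVP in the gas phase.

The blind forecast of 42.0 kcal/mol for the barrier in electronic energy above the reactant at its lowest located minimum at ωB97M-V/def2-TZVP//B3LYP-D3(BJ)/def2-SVP in the gas phase lies 9.2 kcal/mol under the calculated value.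

Next comes a 47.5 kcal/mol barrier in electronic energy with zero-point energy above the reactant at its lowest located minimum at ωB97M-V/def2-TZVP//B3LYP-D3(BJ)/def2-SVP in the gas phase. The rung after that stands at a 48.2 kcal/mol barrier in enthalpy above the reactant at its lowest located minimum at ωB97M-V/def2-TZVP//B3LYP-D3(BJ)/def2-SVP in the gas phase. Thermal corrections then lead to a 46.5 kcal/mol barrier in free energy (harmonic, 1 atm) above the reactant at its lowest located minimum at ωB97M-V/def2-TZVP//B3LYP-D3(BJ)/def2-SVP in the gas phase. Treating the soft vibrations separately yields a 46.8 kcal/mol barrier in free energy (low modes after Grimme, 1 atm) above the reactant at its lowest located minimum at ωB97M-V/def2-TZVP//B3LYP-D3(BJ)/def2-SVP in the gas phase.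

One term still needs explaining. A standard state is the fixed pressure or concentration at which every species is counted in a free energy, and for dissolved species it is a concentration. On that footing the ladder offers a 46.5 kcal/mol barrier in free energy (harmonic, 1 M) above the reactant at its lowest located minimum at ωB97M-V/def2-TZVP//B3LYP-D3(BJ)/def2-SVP in the gas phase. Its counterpart with the soft vibrations treated separately is a 46.8 kcal/mol barrier in free energy (low modes after Grimme, 1 M) above the reactant at its lowest located minimum at ωB97M-V/def2-TZVP//B3LYP-D3(BJ)/def2-SVP in the gas phase.

You should also ask where the count begins. Every barrier so far starts from the reactant at its lowest located minimum. The minimum at the reactant end of the path is a starting point of its own, and from there the calculation has a 51.2 kcal/mol barrier in electronic energy above the minimum at the reactant end of the path at ωB97M-V/def2-TZVP//B3LYP-D3(BJ)/def2-SVP in the gas phase.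

Where does the step lead? The path has a 23.6 kcal/mol reaction energy in electronic energy between the minima at the two ends of the path at ωB97M-V/def2-TZVP//B3LYP-D3(BJ)/def2-SVP in the gas phase. The same path also shows a 21.3 kcal/mol reaction energy in electronic energy between the minima at the two ends of the path at B3LYP-D3(BJ)/def2-SVP in the gas phase. The separated products give a 24.9 kcal/mol reaction energy in electronic energy between the separate, relaxed molecules of the two sides at ωB97M-V/def2-TZVP//B3LYP-D3(BJ)/def2-SVP in the gas phase.

The blind forecast of 14.0 kcal/mol for the reaction energy in electronic energy between the separate, relaxed molecules of the two sides at ωB97M-V/def2-TZVP//B3LYP-D3(BJ)/def2-SVP in the gas phase lies 10.9 kcal/mol under the calculated value.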